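A: Look at the two carbons that hold the nitrogen pair in `COC[C@H]1[C@H](C(=O)OC)[C@H:8]2[N:9]=[N:5][C@@H:3]1[CH:4]=[N:1]2>>COC[C@H]1[C@H](C(=O)OC)[CH:8]=[N:1][CH:4]=[CH:3]1.[N:5]#[N:9]`. C3 carries N5 and C4, and its ring neighbour bears the methoxymethyl group. C8 carries N9 and N1, and its ring neighbour bears the methyl ester group.

B: Both groups stand next to the reacting carbons, on neither C3 nor C8 itself. Which bonds change?

A: C3-N5 breaks and N9-C8 breaks. C3-C4 rises to a double bond, C8-N1 rises to a double bond, N5-N9 rises to a triple bond, and N1-C4 drops to a single bond. The ring left behind has six atoms, N1 among them: `COC[C@@H]1C=CN=C[C@H]1C(=O)OC`. The lost fragment is `N#N`.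

A: The step drawn here, read from left to right, is a retro-Diels-Alder loss of dinitrogen from the bicyclic adduct of an azine and an alkene.

B: How high is the climb to the saddle point, and from where is it counted? Does the number move with the level of theory? Does it move when a solvent is added?

A: Fix the convention for the count. The level is ωB97M-V/def2-TZVP//B3LYP-D3(BJ)/def2-SVP in the gas phase and the energies are given in electronic energy, unless something else is named; a barrier is counted from the reactant at its lowest located minimum. For this molecule the calculation finds an 11.8 kcal/mol barrier in electronic energy above the reactant at its lowest located minimum at ωB97M-V/def2-TZVP//B3LYP-D3(BJ)/def2-SVP in the gas phase.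

B: The reactant is one molecule. What does the minimum at the reactant end of the path give as a starting point?

A: From that minimum the step has an 11.8 kcal/mol barrier in electronic energy above the minimum at the reactant end of the path at ωB97M-V/def2-TZVP//B3LYP-D3(BJ)/def2-SVP in the gas phase.

B: And the same geometries at other levels?

A: With the saddle point and the minima on both sides kept as optimised at B3LYP-D3(BJ)/def2-SVP, the barrier in electronic energy above the reactant at its lowest located minimum in the gas phase comes to 8.2 kcal/mol at B3LYP-D3(BJ)/def2-SVP, 10.4 kcal/mol at M06-2X/def2-TZVP, 10.9 kcal/mol at PBE0-D3(BJ)/def2-TZVP, 12.1 kcal/mol at ωB97X-D/6-311+G(d,p) and 11.8 kcal/mol at ωB97M-V/def2-TZVP.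

B: What are the shifts against the level of the geometries themselves?

A: Going from B3LYP-D3(BJ)/def2-SVP to M06-2X/def2-TZVP//B3LYP-D3(BJ)/def2-SVP, in electronic energy in the gas phase, raises the barrier, counted from the reactant at its lowest located minimum, by 2.2 kcal/mol. Next, going from B3LYP-D3(BJ)/def2-SVP to PBE0-D3(BJ)/def2-TZVP//B3LYP-D3(BJ)/def2-SVP, in electronic energy in the gas phase, raises the barrier, counted from the reactant at its lowest located minimum, by 2.7 kcal/mol. Then, going from B3LYP-D3(BJ)/def2-SVP to ωB97X-D/6-311+G(d,p)//B3LYP-D3(BJ)/def2-SVP, in electronic energy in the gas phase, raises the barrier, counted from the reactant at its lowest located minimum, by 3.9 kcal/mol.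

B: Now the continuum models, two for each solvent.

A: Going from the gas phase to a conductor-like polarizable continuum model of acetonitrile at B3LYP-D3(BJ)/def2-SVP, in electronic energy, raises the barrier, counted from the reactant at its lowest located minimum, by 1.8 kcal/mol. Next, going from the gas phase to the SMD (solvation model based on density) continuum model of acetonitrile at B3LYP-D3(BJ)/def2-SVP, in electronic energy, raises the barrier, counted from the reactant at its lowest located minimum, by 2.4 kcal/mol. For the other solvent, going from the gas phase to a conductor-like polarizable continuum model of toluene at B3LYP-D3(BJ)/def2-SVP, in electronic energy, moves the barrier, counted from the reactant at its lowest located minimum, by 1.0 kcal/mol, which counts as about the same. Then, going from the gas phase to the SMD (solvation model based on density) continuum model of toluene at B3LYP-D3(BJ)/def2-SVP, in electronic energy, raises the barrier, counted from the reactant at its lowest located minimum, by 1.2 kcal/mol.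

B: Where does the step lead, once the ring and the dinitrogen stand apart?

A: The step has a reaction energy in electronic energy between the minima at the two ends of the path at B3LYP-D3(BJ)/def2-SVP in the gas phase that comes to -32.2 kcal/mol.

B: The path also ends on a reaction energy in electronic energy between the minima at the two ends of the path at ωB97M-V/def2-TZVP//B3LYP-D3(BJ)/def2-SVP in the gas phase that comes to -34.3 kcal/mol.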